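Bonds to make and break, read off the drawn reaction `C[N-:3][N+:5]#[C:2]C(F)(F)F.CC(=O)[C:9](C)=[CH2:7]>>CC(=O)[C@@:9]1(C)[C:2](C(F)(F)F)=[N:5][N:3](C)[CH2:7]1`: C2-C9 and N3-C7 are the two new bonds, C2-N5 drops to a double bond, C9-C7 drops to a single bond, and every atom pair bonded at the start stays bonded. The step drawn here, read from left to right, is a 1,3-dipolar cycloaddition of a nitrile imine to an alkene.

Take each partner in turn. The nitrile imine is `C[N-:3][N+:5]#[C:2]C(F)(F)F`. Its three reacting atoms stand in a row: C2, N5, N3. C2 at one end carries the trifluoromethyl group and a triple bond to N5. N5 in the middle carries the formal positive charge. N3 at the other end carries the formal negative charge and a methyl group.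

The alkene is `CC(=O)[C:9](C)=[CH2:7]`. C7 is its unsubstituted methylene end, with two hydrogens. C9 is the substituted end, carrying a methyl group and an acetyl group, with the carbonyl carbon of the acetyl group attached directly to C9. The carbon-oxygen double bond of that acetyl group is drawn the same on both sides of the arrow.

The pairing runs end to end: C2, the carbon of the nitrile imine, goes to C9, and N3, its methylated nitrogen, goes to C7.

The product, `CC(=O)[C@:9]1(C)[CH2:7][N:3](C)[N:5]=[C:2]1C(F)(F)F`, is uncharged and holds a new five-membered ring of C2, N5, N3, C7 and C9. C9 now bears four carbons, those of the methyl group, the acetyl group, C2 and C7, and it is the one stereocentre drawn. C2 keeps its trifluoromethyl group, and N3 keeps its methyl group.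

Barriers from the complex of the two partners, in electronic energy, in the gas phase, on geometries optimised at B3LYP-D3(BJ)/def2-SVP. The two molecules first bind to a complex that lies 4.9 kcal/mol below them at B3LYP-D3(BJ)/def2-SVP; from the separated molecules the saddle point stands at 1.2 kcal/mol: the barriers here count from the complex, where the climb starts. One caution: in a basis of this size each partner borrows the other's basis functions once the two are close, which lowers the complex and the transition state by a few kcal/mol against the separated molecules (basis-set superposition). +1.7 kcal/mol: by so much this step's barrier moves from B3LYP-D3(BJ)/def2-SVP, 6.1 kcal/mol, to B3LYP-D3(BJ)/def2-TZVP, 7.8 kcal/mol. Its class, 285 steps computed alike, has a median of +0.7 kcal/mol for that change, with eight of ten from +0.1 kcal/mol to +1.5 kcal/mol: this step lies over the upper end of that span. Add the class's median to a barrier at B3LYP-D3(BJ)/def2-SVP: in eight of ten or more of these steps the sum lay within 0.8 kcal/mol of the barrier at B3LYP-D3(BJ)/def2-TZVP; on a next step of the class allow for as much. On this step itself 6.1 kcal/mol with the median added gives 6.8 kcal/mol, 1.0 kcal/mol from the 7.8 kcal/mol at B3LYP-D3(BJ)/def2-TZVP: outside that allowance; with nothing added the two barriers lie 1.7 kcal/mol apart; this step is one of the 285 steps counted.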